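Trifluoromethoxy groups stand next to the reacting atoms in `FC(F)(F)OC/[C:3](=[O+:5]/[O-:9])[CH2:2]OC(F)(F)F>>FC(F)(F)OC/[C:3]([O:5][OH:9])=[CH:2]/OC(F)(F)F`: one is bound through its oxygen to C2, and the other to an unlabelled methylene carbon on C3. As drawn, from left to right, this step is a 1,4-shift of a hydrogen from the syn alkyl group of a carbonyl oxide to its end oxygen. The reactant `[O-:9][O+:5]=[C:3](COC(F)(F)F)[CH2:2]OC(F)(F)F` is a carbonyl oxide. C3 carries a double bond to O5, and O5 carries O9, the end oxygen; O5 has a formal positive charge and O9 a formal negative charge. C3 has two carbon substituents, C2 and the unlabelled methylene carbon, and these two are identical as drawn. C2 is a methylene carbon too, and H2 is one of its two hydrogens. The atoms C2, C3, O5 and O9 make up a chain of four, with H2 on one end and the receiving oxygen at the other. The product `[OH:9][O:5]/[C:3](=[CH:2]\OC(F)(F)F)COC(F)(F)F` is a hydroperoxide with no formal charge on any atom. The H2-C2 bond breaks, and the H2-O9 bond forms. C2-C3 rises to a double bond, and C3-O5 drops to a single bond. O9 ends as the hydroxyl end of the peroxide chain, bound to O5, and O5 is bound to C3. C3 becomes an alkene carbon bearing that chain and the unlabelled methylene carbon, and C2 becomes an alkene carbon with a single hydrogen left beside its trifluoromethoxy group. As its zero a barrier has the reactant at its lowest located minimum; every barrier here is an electronic energy at B3LYP-D3(BJ)/def2-SVP; the geometries are those optimised in the gas phase, and a solvent model enters by single-point energies on them. This step's barrier stands at 26.4 kcal/mol in the gas phase and at 27.4 kcal/mol in a conductor-like polarizable continuum model of toluene, a shift of +1.0 kcal/mol with the change of medium. With 62 steps of this class counted, the same change of medium shifts the barrier by +1.0 kcal/mol in the median, and by +0.5 kcal/mol to +1.6 kcal/mol in eight of ten; this step belongs to those counted and lies within that span. With a further step of the class in view, the barrier in the conductor-like model of toluene is estimated as the one in the gas phase plus 1.0 kcal/mol, the margin being 0.6 kcal/mol, the span's greatest distance from the median; the margin is as wide as the shift scatters in the class and says nothing of a model's accuracy; with 0.6 kcal/mol of margin on 1.0 kcal/mol, eight cases of ten share the sign of the shift, while its size runs from +0.5 kcal/mol to +1.6 kcal/mol. For the step at hand, 26.4 kcal/mol plus 1.0 kcal/mol gives 27.4 kcal/mol, the very value computed in the conductor-like model of toluene, to the tenth; without the 1.0 kcal/mol of the rule the gap is 1.0 kcal/mol.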